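`c1cn[n:9][c:8]([N:6]=[N+:7]=[N-:1])c1>>c1cn[n:9]2[n:1][n:7][n:6][c:8]2c1`

`Fc1cc[c:8]([N:6]=[N+:7]=[N-:1])[n:9]n1>>Fc1cc[c:8]2[n:6][n:7][n:1][n:9]2n1`

One class holds both reactions shown: taken from left to right as drawn, either one is an azide-tetrazole ring closure.

What stays the same in both reactions is the set of reacting atoms. On the left-hand side of the hydrogen member and of the fluoro member stands a six-membered ring with two adjacent ring nitrogens, one of them N9, and C8, the ring carbon bonded to N9, carries an open azide chain of three nitrogens, attached through N6 and running on through N7 to N1. The drawing places a formal plus on N7 and a formal minus on N1. On the right-hand side of each reaction stands a bicyclic molecule with no formal charges: a five-membered ring of C8, N6, N7, N1 and N9 shares C8 and N9 with the six-membered ring. One bond forms, N9-N1, and no bond breaks; C8-N6 gains double-bond character. The one group that changes stands on the ring carbon bonded to the second ring nitrogen: the hydrogen member has a hydrogen there, the fluoro member a fluorine, on both sides of its reaction. That carbon lies across the ring from C8 and is separated from N9 by the second ring nitrogen, so the group sits on no atom whose bonds change and next to none; it is further off.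

Only the medium changes; the reaction energies stay electronic and at B3LYP-D3(BJ)/def2-SVP; right-hand side less left-hand side, taken between the reactant and the product, each at its lowest located minimum: that is either member's reaction energy; which member has the lower, that is the more negative, reaction energy is said only for differences above 1.0 kcal/mol; reactants and products keep their gas-phase structures, and the solvent model is applied to these in a single-point calculation.

The hydrogen member's reaction energy in the gas phase amounts to -5.4 kcal/mol, the fluoro member's to -4.1 kcal/mol, so that the hydrogen member lies 1.3 kcal/mol lower.

For the reaction energy in a conductor-like polarizable continuum model of toluene the calculation returns -7.7 kcal/mol for the hydrogen member and -6.2 kcal/mol for the fluoro member: a difference of 1.5 kcal/mol, and the hydrogen member lies lower.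

The difference, the fluoro member's reaction energy less the hydrogen member's, is what a formal exchange would cost or give: the fluoro member's reaction forwards together with the hydrogen member's backwards.

Between the gas phase and the conductor-like model of toluene the shifts in reaction energy are -2.3 kcal/mol for the hydrogen member, -2.1 kcal/mol for the fluoro member; with its sign, the difference is +1.3 kcal/mol before and +1.5 kcal/mol after the change, 0.2 kcal/mol apart.

For this class the count runs over 217 pairs, which draw on 176 reactions: one reaction energy shifts by 3.1 kcal/mol and a pair's difference by 0.2 kcal/mol (median sizes); in eight pairs out of ten the difference changes by 0.4 kcal/mol at most; 57 pairs can be ranked in the gas phase, and in the conductor-like model of toluene the ranking is unchanged in 47, reversed in none and lost, as too close, in 10; this pair is part of that count.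

If the pair is a new one of this class, carry the difference in the gas phase over unchanged; eight times out of ten the difference in the conductor-like model of toluene lies within 0.4 kcal/mol of that; in 47 of the 57 ranked pairs the lower member stays the same; for a single reaction energy the median shift is 3.1 kcal/mol, two times the difference's 0.2 kcal/mol or more; whether the continuum model is right in itself, these counts do not say.

In this pair the difference changes by 0.2 kcal/mol, within the rule's 0.4 kcal/mol; and the hydrogen member keeps the lower reaction energy from the gas phase to the conductor-like model of toluene.

How often such an estimate holds was counted on some computed cases of the class; for further cases it may hold less often.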